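`COC(=O)[C:3](C#N)=[N+:7]=[N-:1].CC/[CH:8]=[N:9]/C`

Begin with the ring in which the bonds change: at the saddle point of this step the reacting atoms C3, N7, N1, N9 and C8 form a ring of five atoms, and the step as drawn is `COC(=O)[C:3](C#N)=[N+:7]=[N-:1].CC/[CH:8]=[N:9]/C>>CC[C@H:8]1[C@@:3](C#N)(C(=O)OC)[N:7]=[N:1][N:9]1C`.

The step drawn here, read from left to right, is a 1,3-dipolar cycloaddition of a diazo compound to an imine.

What can you read off the structures? C3 carries the cyano group and the ester group, and it is joined to N7, which is joined in turn to the end nitrogen N1. In the imine, C8 carries an ethyl group and N9 carries a methyl group. Which bonds must form? C3-C8 forms, and N1-N9 forms. C3-N7 drops to a single bond, and C8-N9 drops to a single bond.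

Where does the geometry come from? The saddle point and the minima on both sides were optimised at B3LYP-D3(BJ)/def2-SVP, and every other level you meet today is a single point on those structures. Two questions are open for you now. How high is this saddle point, and how far does that number differ from level to level?

Unless something else is named, barriers are counted from the separated molecules and given in electronic energy, in the gas phase, at B3LYP-D3(BJ)/def2-SVP.

Take the differences to start with. Here is the level that departs from the geometry's own in basis set alone: set against B3LYP-D3(BJ)/def2-SVP, B3LYP-D3(BJ)/def2-TZVP//B3LYP-D3(BJ)/def2-SVP raises the barrier, counted from the separated molecules, by 3.5 kcal/mol; both barriers are in electronic energy in the gas phase.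

Now come two levels that share a different functional and differ from each other in basis set. Here is the one with the double-zeta name: set against B3LYP-D3(BJ)/def2-SVP, M06-2X/6-31G(d)//B3LYP-D3(BJ)/def2-SVP moves the barrier, counted from the separated molecules, by 0.9 kcal/mol: the two values count as about the same; both barriers are in electronic energy in the gas phase. Its partner is the one with the triple-zeta name: set against B3LYP-D3(BJ)/def2-SVP, M06-2X/6-311+G(d,p)//B3LYP-D3(BJ)/def2-SVP raises the barrier, counted from the separated molecules, by 3.3 kcal/mol; both barriers are in electronic energy in the gas phase.

The remaining level departs from the geometry's own in both functional and basis set: set against B3LYP-D3(BJ)/def2-SVP, ωB97X-D/def2-TZVP//B3LYP-D3(BJ)/def2-SVP raises the barrier, counted from the separated molecules, by 6.8 kcal/mol; both barriers are in electronic energy in the gas phase.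

And the barriers themselves? Keep the same order in your head. The starting value is a 21.9 kcal/mol barrier in electronic energy above the separated molecules at B3LYP-D3(BJ)/def2-SVP in the gas phase. Next comes a 25.4 kcal/mol barrier in electronic energy above the separated molecules at B3LYP-D3(BJ)/def2-TZVP//B3LYP-D3(BJ)/def2-SVP in the gas phase. The pair with the shared functional opens with a 22.8 kcal/mol barrier in electronic energy above the separated molecules at M06-2X/6-31G(d)//B3LYP-D3(BJ)/def2-SVP in the gas phase. Beside it stands a 25.2 kcal/mol barrier in electronic energy above the separated molecules at M06-2X/6-311+G(d,p)//B3LYP-D3(BJ)/def2-SVP in the gas phase. The list closes with a 28.7 kcal/mol barrier in electronic energy above the separated molecules at ωB97X-D/def2-TZVP//B3LYP-D3(BJ)/def2-SVP in the gas phase.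

Now turn to the two ends of the path. What separates the two imine and diazo starting molecules from the ring you drew as product? The geometry's own level gives a reaction energy that comes to -15.2 kcal/mol in electronic energy between the separate, relaxed molecules of the two sides at B3LYP-D3(BJ)/def2-SVP in the gas phase. Next comes a reaction energy that comes to -8.6 kcal/mol in electronic energy between the separate, relaxed molecules of the two sides at B3LYP-D3(BJ)/def2-TZVP//B3LYP-D3(BJ)/def2-SVP in the gas phase. The shared pair opens with a reaction energy that comes to -20.0 kcal/mol in electronic energy between the separate, relaxed molecules of the two sides at M06-2X/6-31G(d)//B3LYP-D3(BJ)/def2-SVP in the gas phase. Beside it stands a reaction energy that comes to -16.6 kcal/mol in electronic energy between the separate, relaxed molecules of the two sides at M06-2X/6-311+G(d,p)//B3LYP-D3(BJ)/def2-SVP in the gas phase. The list closes with a reaction energy that comes to -15.3 kcal/mol in electronic energy between the separate, relaxed molecules of the two sides at ωB97X-D/def2-TZVP//B3LYP-D3(BJ)/def2-SVP in the gas phase.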